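Bonds to make in `Br/[CH:5]=[CH:2]/[CH:9]=[CH2:6].O=[N+]([O-])[C:8]#[C:3]C(F)(F)F>>O=[N+]([O-])[C:8]1=[C:3](C(F)(F)F)[CH2:6][CH:9]=[CH:2][C@H:5]1Br`: C6-C3 and C5-C8, two new carbon-carbon bonds. C6 is the methylene end of the four-carbon chain, and C5 is the end that carries the bromine. On the other partner, C3 carries the trifluoromethyl group and C8 the nitro group. The methylene end therefore joins the carbon with the trifluoromethyl group, and the bromine-bearing end joins the carbon with the nitro group. No bond breaks outright as drawn, but the bonds next to the new ones change. C6-C9 drops to a single bond, C2-C5 drops to a single bond, and C9-C2 rises to a double bond. C3-C8 is drawn triple on the left and double on the right. Going round the product, the ring reads C3, C6, C9, C2, C5, C8: six carbons as drawn, with the bromine still on C5. The step drawn here, read from left to right, is a Diels-Alder reaction with an alkyne as the dienophile.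

The saddle point and the minima on both sides were optimised at B3LYP-D3(BJ)/def2-SVP, the geometry's own level. B3LYP/6-31G(d) and ωB97X-D/def2-TZVP come in as single points on those geometries. Open questions for later me: how high is the barrier at each of the three levels? Which way does the number shift on leaving the geometry's own level, and by how much? To keep the numbers straight: the setting, unless another is named: electronic energy, B3LYP-D3(BJ)/def2-SVP, the gas phase, with a barrier measured from the separated molecules.

Shifts before absolute values, taking the levels in the order just named. From B3LYP-D3(BJ)/def2-SVP to B3LYP/6-31G(d)//B3LYP-D3(BJ)/def2-SVP the barrier, counted from the separated molecules, rises by 9.6 kcal/mol; both barriers are in electronic energy in the gas phase. Then the other single-point level. From B3LYP-D3(BJ)/def2-SVP to ωB97X-D/def2-TZVP//B3LYP-D3(BJ)/def2-SVP the barrier, counted from the separated molecules, rises by 8.2 kcal/mol; both barriers are in electronic energy in the gas phase. With both shifts noted, on to the barriers themselves. Level after level on the same structures (the saddle point and the minima on both sides, from B3LYP-D3(BJ)/def2-SVP), the barrier in electronic energy above the separated molecules in the gas phase reads 3.3 kcal/mol at B3LYP-D3(BJ)/def2-SVP, 12.9 kcal/mol at B3LYP/6-31G(d) and 11.5 kcal/mol at ωB97X-D/def2-TZVP.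

Now the energy of the whole step, from the separate reactants to the separate product. How does that number read at each level? The calculation gives a -86.7 kcal/mol reaction energy at B3LYP-D3(BJ)/def2-SVP in the gas phase, in electronic energy, between the separate, relaxed molecules of the two sides. Next comes a -76.1 kcal/mol reaction energy at B3LYP/6-31G(d)//B3LYP-D3(BJ)/def2-SVP in the gas phase, in electronic energy, between the separate, relaxed molecules of the two sides. The remaining single point brings a -82.1 kcal/mol reaction energy at ωB97X-D/def2-TZVP//B3LYP-D3(BJ)/def2-SVP in the gas phase, in electronic energy, between the separate, relaxed molecules of the two sides.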